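`COC(=O)C[C@:4]12O[C@H:3]([CH:6]=[CH:7]1)[C:9](C(F)(F)F)=[C:8]2C(F)(F)F`

At the reactant end of the path, before any bond has started to change, there is a single molecule: a bicycle of seven ring atoms in which one oxygen atom bridges two carbon atoms, C3 and C4. The step as drawn is `COC(=O)C[C@:4]12O[C@H:3]([CH:6]=[CH:7]1)[C:9](C(F)(F)F)=[C:8]2C(F)(F)F>>COC(=O)C[c:4]1o[cH:3][c:9](C(F)(F)F)[c:8]1C(F)(F)F.[CH:7]#[CH:6]`. The step drawn here, read from left to right, is a retro-Diels-Alder loss of an alkyne from a 7-oxanorbornadiene to a furan.

The reactant, `COC(=O)C[C@:4]12O[C@H:3]([CH:6]=[CH:7]1)[C:9](C(F)(F)F)=[C:8]2C(F)(F)F`, has three links between its bridgehead atoms C3 and C4. One link is the ring oxygen. Another is the two-carbon unit of C6 and C7, joined by a double bond, with one hydrogen on each atom and no other group. The third is the two-carbon unit of C8 and C9, also joined by a double bond, and each of these atoms bears a trifluoromethyl group. C4 is bonded to the oxygen, C7 and C8, and it carries a methylene group whose carbon bears a methyl ester group. C3 is bonded to the oxygen, C6 and C9, and it carries one hydrogen. The two bridgehead atoms are therefore substituted differently, while each has a carbon bearing a trifluoromethyl group as its neighbour.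

Two bonds break in this step: C4-C7 and C3-C6. Both join a bridgehead atom to the unit that bears only hydrogen. That unit leaves as acetylene, `[CH:7]#[CH:6]`, and C6-C7 rises to a triple bond. The step forms no bond between atoms that were apart in the reactant. The other five ring atoms, C3, C4, C8, C9 and the oxygen, remain as the furan ring of `COC(=O)C[c:4]1o[cH:3][c:9](C(F)(F)F)[c:8]1C(F)(F)F`. In that ring, C4-C8 rises to a double bond, C9-C3 rises to a double bond, and C8-C9 drops to a single bond. The oxygen stays bonded to C3 and C4. Every group stays where it was: the methylene group and its ester on C4, the hydrogen on C3, and the trifluoromethyl groups on C8 and C9. How far have the two breaking bonds, C4-C7 and C3-C6, come at the saddle point?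

At B3LYP-D3(BJ)/def2-SVP in the gas phase: electronic energies, counted from the minimum at the reactant end of the path; a bond's progress is the share made of its change in Wiberg bond order between the path's two ends. The barrier comes to 35.0 kcal/mol, the reaction energy to +8.1 kcal/mol. The saddle point has C4-C7 at 2.15 Å (bond order 0.38) and C3-C6 at 2.13 Å (bond order 0.40). On the mean the two breaking bonds have come 59% of their way at the saddle point; the 90 steps of its class computed alike show a median of 60%, eight of ten between 59% and 62%: this step lies at the lower edge of that span, within a point of its end. Cut in two at their median reaction energy, +11.2 kcal/mol, these steps stand so: the less uphill half has its saddle points at a median of 60%, the other half at 61%: within a point of each other: in this class the two halves do not part; this step is of the less uphill half. From class to class: of the 87 classes computed alike, the third whose median reaction energies are the most downhill (-107.9 kcal/mol to -31.5 kcal/mol) has its classes' saddle points at a median of 27%, the middle third 39%, the third at the uphill end (-9.5 kcal/mol to +39.7 kcal/mol) 51%; this step's class, at +11.2 kcal/mol, is of the last third; for related steps textbooks know this direction, the more downhill the earlier the saddle point, as the Hammond postulate. Within 2 points of the median of this step's class: there lie eight of ten or more of its steps, and so much a next step of the class has to allow for.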